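`C[C@:7]1(c2cccnc2)[CH2:9][O:1][C:8]1=O`

The bonds to be broken are C7-C9 and O1-C8, and the bonds that rise to a double bond are C7-C8 and C9-O1, in the reaction `C[C@:7]1(c2cccnc2)[CH2:9][O:1][C:8]1=O>>C[C:7](c1cccnc1)=[C:8]=O.[CH2:9]=[O:1]`. The step drawn here, read from left to right, is a [2+2] cycloreversion of a beta-lactone to a ketene and a carbonyl compound.

What does the reactant look like? The molecule `C[C@:7]1(c2cccnc2)[CH2:9][O:1][C:8]1=O` is built on a four-membered ring, whose atoms run from C7 to C9, on to O1, on to C8 and back to C7. C8 is the carbonyl carbon of the lactone: it bears an oxygen outside the ring by a double bond and has single bonds to O1 and C7. O1 is the ring oxygen. C9 is a methylene carbon, bonded to C7 and O1.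

What sits at C7? This atom bears four carbon substituents: the ring atoms C8 and C9, a methyl group and a pyridine ring. One ring carbon separates the point of attachment on the pyridine from its nitrogen. C7 is drawn as a stereocentre with one defined configuration.

How does the ring come apart? C7-C9 and O1-C8 are both ring bonds and share no atom, so their breaking leaves two fragments: one holds C7 and C8, the other holds C9 and O1.

What is new in the products? In the ketene `C[C:7](=[C:8]=O)c1cccnc1`, C7-C8 is a double bond, C8 bears two double bonds, and C7 carries the methyl group and the pyridine ring and is no longer a stereocentre. In formaldehyde, `[CH2:9]=[O:1]`, C9-O1 is a double bond.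

Electronic energies in the gas phase, barriers from the reactant at its lowest located minimum; both levels on geometries from B3LYP-D3(BJ)/def2-SVP. This step's barrier reads 57.6 kcal/mol at B3LYP-D3(BJ)/def2-SVP and 63.5 kcal/mol at ωB97M-V/def2-TZVP, a move by +5.9 kcal/mol. In its class, 161 steps computed alike, the same change comes to +5.4 kcal/mol in the median and to between +3.5 kcal/mol and +7.9 kcal/mol in eight of ten: this step lies inside that span. A next step of this class computed alike: its barrier at B3LYP-D3(BJ)/def2-SVP plus the class's median, give or take 2.5 kcal/mol, is what to expect at ωB97M-V/def2-TZVP: it held in eight of ten or more of these steps. For this step the sum is 63.0 kcal/mol and the barrier at ωB97M-V/def2-TZVP 63.5 kcal/mol: 0.5 kcal/mol apart, within the allowance.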